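`Br[c:8]1[cH:1][cH:5]o[cH:4]1.CC[C:7](C)=[S:2]`

What does putting an oxazol-2-yl group in place of ethyl on C7 do to this cycloaddition, both at the barrier and at the transition state?

The ethyl member as drawn: `Br[c:8]1[cH:1][cH:5]o[cH:4]1.CC[C:7](C)=[S:2]>>CC[C@:7]1(C)[C@H:5]2O[C@H:4]([C:8](Br)=[CH:1]2)[S:2]1`. The oxazol-2-yl member: `Br[c:8]1[cH:1][cH:5]o[cH:4]1.C[C:7](c1ncco1)=[S:2]>>C[C@@:7]1(c2ncco2)[C@H:5]2O[C@H:4]([C:8](Br)=[CH:1]2)[S:2]1`. The bromofuran is the same in both: the ring oxygen sits between C4 and C5, and the bromine sits on C8, which is bonded to C4. On the partner, C7 carries a double bond to S2, a methyl group and the varied group. Two bonds form, C5-C7 and C4-S2, and they bridge the furan ring across its oxygen. In the drawn product, C7-S2 drops to a single bond and C1-C8 rises to a double bond. The change sits directly on C7, an atom that gains a bond; S2, bonded to C7, gains the other one.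

Open points: does the barrier move, and in which direction? Does C5-C7 respond, at the changed atom, or C4-S2, one atom further off, or both?

Conventions for these notes: energies are given in electronic energy at ωB97M-V/def2-TZVP//B3LYP-D3(BJ)/def2-SVP in the gas phase and a barrier is counted from the separated molecules, unless something else is named. In the calculation, from the ethyl member to the oxazol-2-yl member the barrier in electronic energy above the separated molecules at ωB97M-V/def2-TZVP//B3LYP-D3(BJ)/def2-SVP in the gas phase goes down by 3.0 kcal/mol, from 12.5 kcal/mol to 9.5 kcal/mol. A second pair of numbers, from the method behind the geometries: the barrier in electronic energy above the separated molecules at B3LYP-D3(BJ)/def2-SVP in the gas phase for the ethyl member, 8.7 kcal/mol, is higher than that for the oxazol-2-yl member, 7.4 kcal/mol.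

Now each transition state, one bond at a time. Start at the changed atom: how long is C5-C7 at the saddle point? In the optimised structures, C5-C7 at the transition state of the oxazol-2-yl member, 2.16 Å, is longer than that bond at the transition state of the ethyl member, 2.12 Å. Then the bond at sulfur: how long is C4-S2? Here the calculation finds that C4-S2 at the transition state of the ethyl member, 2.43 Å, is longer than that bond at the transition state of the oxazol-2-yl member, 2.28 Å.

How far have the new bonds come? A note on the measure: bond orders are Wiberg bond orders in the IAO basis, at B3LYP-D3(BJ)/def2-SVP. Computed for the pair: on average the two forming bonds stand at 44% of their change in bond order at the transition state of the ethyl member, while on average the two forming bonds stand at 49% of their change in bond order at the transition state of the oxazol-2-yl member. How evenly do the two bonds change? By the computed values, the synchronicity at the transition state of the ethyl member, 0.93, and that at the transition state of the oxazol-2-yl member, 0.92, are about the same. And where on the path does the saddle point sit? Computed for the pair, the transition state is central in both members. Where does the step end? For the products, the reaction energy in electronic energy between the separate, relaxed molecules of the two sides at ωB97M-V/def2-TZVP//B3LYP-D3(BJ)/def2-SVP in the gas phase for the ethyl member, -14.5 kcal/mol, and that for the oxazol-2-yl member, -14.2 kcal/mol, are about the same.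

Which distance at the transition state goes with the barrier in this pair?

In this pair the lower barrier in electronic energy above the separated molecules at ωB97M-V/def2-TZVP//B3LYP-D3(BJ)/def2-SVP in the gas phase goes with the shorter C4-S2 distance at the transition state.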